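`[OH:1][CH3:3].[H]/[N:7]=[CH:9]/C=C`

You have H3-C9 and H1-N7 to make and C3-H3 and O1-H1 to break in this reaction: `[OH:1][CH3:3].[H]/[N:7]=[CH:9]/C=C>>[O:1]=[CH2:3].C=C[CH2:9][NH2:7]`. This step is classed by the bonds that change in it: a carbon-hydrogen bond forms, a hydrogen-nitrogen bond forms, a carbon-hydrogen bond breaks, a hydrogen-oxygen bond breaks, a carbon-oxygen single bond becomes a double bond and a carbon-nitrogen double bond becomes a single bond; the other members are steps that start from two molecules, taken from a public data set and computed anew, that share this pattern. For the class it counts which bonds change and which of them share an atom, nothing else in the molecules; no member has more than 8 non-hydrogen atoms.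

What are you looking at? One partner is methanol, `[CH3:3][OH:1]`: O1 carries H1, and C3 carries H3 and two further hydrogens. The other partner, `[H]/[N:7]=[CH:9]/C=C`, is an imine: C9 is double-bonded to N7 and carries one hydrogen and a vinyl group, and N7 carries one hydrogen. Where does each hydrogen go? H3 leaves C3 for C9, and H1 leaves O1 for N7. And the bonds between the heavy atoms? C3-O1 rises to a double bond, and C9-N7 drops to a single bond. Does a heavy atom of one partner bond to a heavy atom of the other? No: the partners trade two hydrogens, and two molecules come out again. At the saddle point the reacting atoms form a ring of six atoms: O1, C3, H3, C9, N7 and H1. What comes out? Formaldehyde, `[CH2:3]=[O:1]`, whose C3 bears two hydrogens and whose O1 bears none, and allylamine, `C=C[CH2:9][NH2:7]`, whose C9 now bears the former H3 and whose N7, with H1 added, is an amino nitrogen.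

Both barriers are electronic energies in the gas phase, counted from the separated molecules, on geometries from B3LYP-D3(BJ)/def2-SVP. This step's barrier is 31.6 kcal/mol at M06-2X/def2-TZVP and 31.7 kcal/mol at ωB97M-V/def2-TZVP: it moves by +0.1 kcal/mol. For that change the class's median is 0.0 kcal/mol over 31 steps computed alike; eight of ten lie between -1.0 kcal/mol and +0.5 kcal/mol; this step lies inside that span. In the median the class hardly moves, by 0.0 kcal/mol: what matters is the allowance; take the barrier at M06-2X/def2-TZVP of a next step computed alike and add the median of its class; the barrier at ωB97M-V/def2-TZVP should lie within 1.0 kcal/mol of that: of the steps counted, eight of ten or more bear that out. With nothing added this step's barriers at M06-2X/def2-TZVP and at ωB97M-V/def2-TZVP lie 0.1 kcal/mol apart; with the median added the sum reads 31.6 kcal/mol and misses by 0.1 kcal/mol: within the allowance. The 31 steps counted include this step.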